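`CC[C@@:4]1(c2ccccc2F)[CH2:3][C:2](=O)[O:5]1>>CC[C:4](c1ccccc1F)=[CH2:3].O=[C:2]=[O:5]`

`CC[C@@:4]1(c2cc(F)cc(F)c2)[CH2:3][C:2](=O)[O:5]1>>CC[C:4](c1cc(F)cc(F)c1)=[CH2:3].O=[C:2]=[O:5]`

Each of the two reactions drawn here, read from left to right, is a loss of carbon dioxide from a beta-lactone ([2+2] cycloreversion to an alkene).

The one change between the two structures lies in the fluorines on the aryl ring. The 2-fluorophenyl member carries one fluorine, on the ring carbon directly next to the carbon bonded to C4. The 3,5-difluorophenyl member carries two, each two ring bonds away from that carbon, with one unsubstituted ring carbon between them.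

The rest of the drawing is common to both members. The four-membered ring is made up of C4, C3, C2 and O5. C2 is the carbonyl carbon of the lactone and holds a double-bonded oxygen outside the ring, O5 is the ring oxygen, and C3 is a methylene. C4 carries four different groups: C3, O5, an ethyl group and the aryl ring.

In both reactions C3-C2 breaks and C4-O5 breaks. No bond forms between atoms that were apart. C3-C4 rises to a double bond, and O5-C2 rises to a double bond.

The aryl ring sits directly on C4, an atom that loses a bond, and the fluorines stand further off, out on that ring. The products are carbon dioxide, built from C2, O5 and the carbonyl oxygen, and an alkene with a methylene end at C3 and the ethyl group and the aryl ring on C4.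

One set of geometries, from B3LYP-D3(BJ)/def2-SVP, serves both levels; a gap is called only where it is larger than 1.0 kcal/mol; either member's barrier starts from the reactant at its lowest located minimum; the numbers compared are electronic energies in the gas phase.

The 2-fluorophenyl member comes to a barrier of 35.6 kcal/mol at B3LYP/def2-SVP, the 3,5-difluorophenyl member to one of 34.5 kcal/mol: the 3,5-difluorophenyl member has the lower one, by 1.1 kcal/mol.

At B3LYP-D3(BJ)/def2-SVP, the 2-fluorophenyl member has a barrier of 35.1 kcal/mol and the 3,5-difluorophenyl member one of 34.0 kcal/mol; between the two lies a gap of 1.1 kcal/mol, the 3,5-difluorophenyl member being the lower.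

The barriers move by -0.5 kcal/mol for the 2-fluorophenyl member and by -0.5 kcal/mol for the 3,5-difluorophenyl member between B3LYP/def2-SVP and B3LYP-D3(BJ)/def2-SVP; the gap, the 3,5-difluorophenyl member's barrier less the 2-fluorophenyl member's, stays at -1.1 kcal/mol: no move, to the tenth.

Across 196 counted pairs of 106 reactions in this class, a barrier's move has a median size of 0.7 kcal/mol, a gap's move one of 0.2 kcal/mol, and eight of ten gaps move by no more than 0.4 kcal/mol; among the 147 pairs with a called gap at B3LYP/def2-SVP the order is the same at B3LYP-D3(BJ)/def2-SVP for 144, the other way round for none and too close to call for 3; this pair is one of those counted.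

Should a further pair of this class come up, the gap at B3LYP/def2-SVP stands for the gap at B3LYP-D3(BJ)/def2-SVP, give or take 0.4 kcal/mol in eight cases of ten; a barrier by itself moves by 0.7 kcal/mol in the median, at least twice as far as a gap (0.2 kcal/mol); these numbers leave aside how near either level comes to the truth.

The gap of this pair moves by 0.0 kcal/mol, which lies within the 0.4 kcal/mol of eight in ten; the 3,5-difluorophenyl member has the lower barrier at B3LYP/def2-SVP and at B3LYP-D3(BJ)/def2-SVP alike: the order holds.

How often such an estimate holds was counted on some computed cases of the class; for further cases it may hold less often.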